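What sits at the two ends of this shift? In `C=C/[CH:2]=[CH:9]\[CH:4]=[CH:5]/[CH2:8]C(OC)OC`, C8 is a methylene carbon that carries the acetal carbon with its two methoxy groups, and C2 is a chain carbon that carries the vinyl group. Between them lie C5, C4 and C9. The H8-C8 bond breaks and the H8-C2 bond forms. C8-C5 rises to a double bond, C5-C4 drops to a single bond, C4-C9 rises to a double bond, and C9-C2 drops to a single bond.

What should such a shift cost? The forecaster reasoned that moving a hydrogen between two carbons that start well apart would be intrinsically costly. The forecaster judged that the acetal carbon should have a small effect on the barrier, and that the vinyl group should help only a little.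

And the balance between the two sides? The forecaster argued that the product would give up extended conjugation, since its vinyl group would stand isolated behind a methylene. Relief in the geometry of the triene should offset part of that cost, and the acetal carbon on a double-bond terminus should add some stabilisation. The forecaster concluded that the product would lie above the reactant.

Before any barrier can be quoted, its terms have to be fixed. Barriers are counted from the reactant at its lowest located minimum; unless something else is named they are given in electronic energy, in the gas phase, at ωB97M-V/def2-TZVP//B3LYP-D3(BJ)/def2-SVP. How high, then, is the saddle point? The calculation finds a 41.5 kcal/mol barrier in electronic energy above the reactant at its lowest located minimum at ωB97M-V/def2-TZVP//B3LYP-D3(BJ)/def2-SVP in the gas phase. On the height of the climb, the blind forecast of 33.0 kcal/mol for the barrier in electronic energy above the reactant at its lowest located minimum at ωB97M-V/def2-TZVP//B3LYP-D3(BJ)/def2-SVP in the gas phase was 8.5 kcal/mol too low.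

What separates the two ends of the step? The computed answer is a 3.4 kcal/mol reaction energy in electronic energy between the separate, relaxed molecules of the two sides at ωB97M-V/def2-TZVP//B3LYP-D3(BJ)/def2-SVP in the gas phase. The blind forecast of 3.0 kcal/mol for the reaction energy in electronic energy between the separate, relaxed molecules of the two sides at ωB97M-V/def2-TZVP//B3LYP-D3(BJ)/def2-SVP in the gas phase was 0.4 kcal/mol too low, which counts as a hit.

How far does the barrier depend on the level? On the geometries optimised at B3LYP-D3(BJ)/def2-SVP, the saddle point's and those of the minima on both sides, the barrier in electronic energy above the reactant at its lowest located minimum in the gas phase comes to 39.3 kcal/mol at B3LYP-D3(BJ)/def2-SVP, 42.5 kcal/mol at B3LYP/6-31G(d), 41.7 kcal/mol at M06-2X/6-311+G(d,p), 41.3 kcal/mol at ωB97X-D/6-311+G(d,p) and 41.5 kcal/mol at ωB97M-V/def2-TZVP. Taken one by one against the level of the geometries, in electronic energy in the gas phase, the change from B3LYP-D3(BJ)/def2-SVP to B3LYP/6-31G(d)//B3LYP-D3(BJ)/def2-SVP raises the barrier, counted from the reactant at its lowest located minimum, by 3.2 kcal/mol. Next, in electronic energy in the gas phase, the change from B3LYP-D3(BJ)/def2-SVP to M06-2X/6-311+G(d,p)//B3LYP-D3(BJ)/def2-SVP raises the barrier, counted from the reactant at its lowest located minimum, by 2.4 kcal/mol. Finally, in electronic energy in the gas phase, the change from B3LYP-D3(BJ)/def2-SVP to ωB97X-D/6-311+G(d,p)//B3LYP-D3(BJ)/def2-SVP raises the barrier, counted from the reactant at its lowest located minimum, by 2.0 kcal/mol.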